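`C[C:2]#[N+:1][S-:7].c1coc([C:6]2=[CH:9]CCC2)n1`

Two bonds have to be made, C2-C9 and S7-C6, while C2-N1 and C9-C6 stay in place as bonds of reduced order: `C[C:2]#[N+:1][S-:7].c1coc([C:6]2=[CH:9]CCC2)n1>>C[C:2]1=[N:1][S:7][C@:6]2(c3ncco3)CCC[C@H:9]12`. The step drawn here, read from left to right, is a 1,3-dipolar cycloaddition of a nitrile sulfide to an alkene.

One reactant, `C[C:2]#[N+:1][S-:7]`, is a short chain: a methyl group on C2, a triple bond from C2 to N1, and S7 bonded to N1 at the far end. As drawn, N1 carries a formal positive charge and S7 a formal negative charge. The two atoms that react in this molecule are C2 and S7, the neighbours of N1 on either side. The other reactant, `[CH:9]1=[C:6](c2ncco2)CCC1`, is a cyclopentene: a five-membered carbon ring with a double bond between C6 and C9 and three methylene groups completing the ring. The two alkene carbons carry different substituents. C9 bears one hydrogen, whereas C6 bears an oxazole ring, attached through the oxazole carbon that stands between the ring oxygen and the ring nitrogen. The oxazole ring has no bond on the list of changes. The pairing as drawn joins C2 to C9, the carbon with the hydrogen, and S7 to C6, the carbon with the oxazole. C9-C6 drops to a single bond, and C2-N1, a triple bond in the reactant, is a double bond in the product. The product, `C[C:2]1=[N:1][S:7][C@:6]2(c3ncco3)CCC[C@H:9]12`, has a new five-membered ring of C2, N1, S7, C6 and C9, fused to the carbon ring along C9-C6, and N1 and S7 carry no formal charge in it. C6 now bears S7 and the oxazole, C9 bears C2 and its hydrogen, and C2 bears the methyl group. C6 and C9 are drawn as stereocentres.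

Geometries from B3LYP-D3(BJ)/def2-SVP; on them electronic energies in the gas phase, barriers from the separated molecules. This step's barrier is 2.8 kcal/mol at B3LYP-D3(BJ)/def2-SVP and 8.6 kcal/mol at ωB97M-V/def2-TZVP: it moves by +5.8 kcal/mol. For that change the class's median is +5.1 kcal/mol over 453 steps computed alike; eight of ten lie between +4.1 kcal/mol and +6.2 kcal/mol; this step lies inside that span. For a next step of this class computed alike: add the class's median to the barrier at B3LYP-D3(BJ)/def2-SVP and allow for 1.1 kcal/mol: so near the sum came to the barrier at ωB97M-V/def2-TZVP in eight of ten or more of these steps. On this step itself 2.8 kcal/mol with the median added gives 7.9 kcal/mol, 0.7 kcal/mol from the 8.6 kcal/mol at ωB97M-V/def2-TZVP: within that allowance.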